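`CC[C:8]#[N+:1][N-:2]C.C[CH:4]=[O:9]`

Five atoms make up the ring in which the bonds change: C8, N1, N2, C4 and O9. Trust only what the drawing shows: `CC[C:8]#[N+:1][N-:2]C.C[CH:4]=[O:9]>>CC[C:8]1=[N:1][N:2](C)[C@@H:4](C)[O:9]1`.

As drawn, from left to right, this step is a 1,3-dipolar cycloaddition of a nitrile imine to a carbonyl group.

Take the left side atom by atom. One molecule is `CC[C:8]#[N+:1][N-:2]C`. An ethyl group sits on C8, C8 is joined to N1 by a triple bond, and N1 is joined to N2, which carries a methyl group. N1 bears a formal plus charge and N2 a formal minus charge. The other molecule is `C[CH:4]=[O:9]`, uncharged: C4 carries a methyl group and a hydrogen and is joined to O9 by a double bond.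

The right side is `CC[C:8]1=[N:1][N:2](C)[C@@H:4](C)[O:9]1`. Its ring has five members. Within it, C8 is bonded to N1 and O9, N2 is bonded to N1 and C4, and C4 is bonded to O9. O9 now has two carbon neighbours, C8 and C4, and N2 has three neighbours: N1, C4 and its methyl carbon. The plus on N1 and the minus on N2 are gone from the drawing.

Now the bonds that must change. C8-O9 forms and N2-C4 forms, so two new bonds close the ring. O9-C4 drops to a single bond. C8-N1 is drawn triple on the left and double on the right. N1-N2 is drawn single on both sides.

Numbers need terms. The level is B3LYP-D3(BJ)/def2-SVP in the gas phase and the energies are given in electronic energy, unless something else is named; a barrier is counted from the complex of the two partners. The bond orders are of Wiberg's kind, in the IAO basis.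

How far apart do C8 and O9 stand at the start of the stretch in which the bonds change, and N2 and C4? At 2% of the stretch of the path in which the bonds change the electronic energy at B3LYP-D3(BJ)/def2-SVP in the gas phase is 3.6 kcal/mol above the complex of the two partners, with C8-O9 at 2.71 Å (bond order 0.03), N2-C4 at 2.52 Å (0.10).

Where does the transition state lie? The transition state lies at 44% of the stretch of the path in which the bonds change.

How far have the bond changes come there? Judged by how far the bond changes have come at the transition state, 25% on average (under 40% early, over 60% late), the transition state is early; the per cent of the stretch says where it lies on the way, which is another measure.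

How high is the transition state? The calculation gives a 7.6 kcal/mol barrier in electronic energy above the complex of the two partners at B3LYP-D3(BJ)/def2-SVP in the gas phase, and beside it stands a 7.3 kcal/mol barrier in electronic energy above the complex of the two partners at ωB97M-V/def2-TZVP//B3LYP-D3(BJ)/def2-SVP in the gas phase.

The path runs in one stage.

Now C8-O9 and N2-C4 again: what lengths and bond orders do they reach toward the close of the stretch? At 99% of the stretch of the path in which the bonds change the electronic energy at B3LYP-D3(BJ)/def2-SVP in the gas phase is 38.9 kcal/mol below the complex of the two partners, with C8-O9 at 1.46 Å (bond order 0.95), N2-C4 at 1.55 Å (0.92). At 99% of that stretch the path is not yet at its end: the energy there lies 8.4 kcal/mol above the minimum at the product end of the path. The step carries a reaction energy in electronic energy between the minima at the two ends of the path at B3LYP-D3(BJ)/def2-SVP in the gas phase that comes to -47.3 kcal/mol.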